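The question: which bonds are made and broken in `N[c:9]1[cH:3]o[cH:6][cH:1]1>>N[C:9]1=[CH:1][C@@H:6]2O[C@@H:3]21`, and how high is the barrier of this step? This step is classed by the bonds that change in it: a carbon-carbon bond forms, an aromatic carbon-carbon bond becomes a double bond, two aromatic carbon-carbon bonds become single bonds and two aromatic carbon-oxygen bonds become single bonds; the other members are steps that start from one molecule, taken from a public data set and computed anew, that share this pattern. For the class it counts which bonds change and which of them share an atom, nothing else in the molecule; no member has more than 10 non-hydrogen atoms.

The bond to be made is C3-C6, and no drawn bond has to be broken outright. C9-C3 drops to a single bond, C9-C1 rises to a double bond and C6-C1 drops to a single bond. The reactant is one neutral molecule, a furan, whose five-membered ring holds four carbons and one oxygen. The oxygen stands between C3 and C6, and each of these two carbons carries one hydrogen, so the new bond joins the two carbons on either side of the oxygen. C9 carries the amino group and stands between C3 and C1, and C1 carries one hydrogen and is bonded to C6. The product is an isomer of the reactant with two new rings fused to each other: a three-membered epoxide and a four-membered carbocycle with one double bond. The epoxide is made of the oxygen, C3 and C6, the carbocycle of C9, C1, C6 and C3, and the new bond C3-C6 belongs to both. C3 and C6 now each bear a hydrogen, the oxygen and two carbons, and both are drawn as stereocentres. The double bond C9-C1 bears the amino group at C9 and a hydrogen at C1.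

Both barriers count from the minimum at the reactant end of the path, at B3LYP-D3(BJ)/def2-SVP, with geometries and harmonic frequencies of that level, as an ideal gas at 298.15 K and 1 atm; in this class one molecule passes through the saddle point. A Gibbs free energy of activation adds to the electronic barrier the changes in zero-point energy, thermal enthalpy and, times minus the temperature, entropy. This step's barrier: 95.7 kcal/mol in electronic energy, 92.4 kcal/mol in free energy; the correction is -3.3 kcal/mol. A lone molecule gives up neither its translation nor much of its rotation on the way up, so the entropy term stays small: -0.3 kcal/mol. 57 steps of the class are counted: their median correction is -2.7 kcal/mol, and four of five run from -3.5 kcal/mol to -1.8 kcal/mol; this step's correction lies inside that range. An estimate for a further step of the class: its electronic barrier with 2.7 kcal/mol taken off, give or take 0.9 kcal/mol; at least four counted steps in five bear that out. What the median correction gives here, 93.0 kcal/mol, misses the computed 92.4 kcal/mol by 0.6 kcal/mol: inside the margin.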